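Start where the forecaster started. It could see the structures, the bonds that change, the level, the medium and the question. It could see no number of the calculation. You get the same view now, the reaction as drawn: `O=[N+]([O-])c1ccc([C:5]#[N+:3][CH2-:1])cc1.C=[C:9]=[CH2:8]>>C=[C:9]1[CH2:1][N:3]=[C:5](c2ccc([N+](=O)[O-])cc2)[CH2:8]1`. As drawn, from left to right, this step is a 1,3-dipolar cycloaddition of a nitrile ylide to an alkene. Partner A is `[CH2-:1][N+:3]#[C:5]c1ccc([N+](=O)[O-])cc1`, which bears C1, N3 and C5, and partner B is `C=[C:9]=[CH2:8]`, which bears C8 and C9.

Read the drawing with me. In partner A, C1 is a methylene end with a formal negative charge, N3 bears a formal positive charge, and C5 carries a benzene ring with a nitro group at the opposite position. In partner B, C9 is the central carbon of a row of three, with a double bond to each neighbour, and C8 is one of the terminal carbons. Which bonds must form? C1-C9 and C5-C8 form. C8-C9 drops to a single bond, and N3-C5 drops from a triple to a double bond. The product holds a five-membered ring, with a methylene group left outside it on a double bond.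

What would you make of that with nothing else to go on? The forecaster reasoned that C1 would be the donor, with most of the occupied frontier density, but was probably mistaken, as the nucleophilic end of such a nitrile ylide is usually the nitrile carbon, C5. It reasoned that C9 would be the acceptor, with the large unoccupied coefficient. The forecaster concluded that this pairing should run ahead of the other. It expected C1-C9 at the transition state to be distinctly shorter than C5-C8, with a guess for each length. The forecaster judged that the free energy barrier would come mainly from bringing two molecules together and freezing rotations. The forecaster pictured an early transition state on the way to the ring.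

Now to the calculation, and to the height of the climb first. Unless the sentence names something else, read every energy as free energy (low modes after Grimme, 1 M) at B3LYP-D3(BJ)/def2-TZVP on geometries from B3LYP-D3(BJ)/def2-SVP in the gas phase and every barrier as measured from the separated molecules. Begin with electronic energy alone, which comes to a 6.8 kcal/mol barrier in electronic energy above the separated molecules at B3LYP-D3(BJ)/def2-SVP in the gas phase. What is it made of? The 10.8 kcal/mol of electronic energy to distort partner A, the 7.0 kcal/mol of electronic energy to distort partner B and the electronic interaction energy of -11.0 kcal/mol between them add up to the barrier of 6.8 kcal/mol in electronic energy above the separated molecules at B3LYP-D3(BJ)/def2-SVP in the gas phase. Between the two partners, the electronic distortion energy of partner B at B3LYP-D3(BJ)/def2-SVP in the gas phase, 7.0 kcal/mol, is smaller than that of partner A, 10.8 kcal/mol. Turn to free energy, and the calculation arrives at a 19.1 kcal/mol barrier in free energy (low modes after Grimme, 1 M) above the separated molecules at B3LYP-D3(BJ)/def2-TZVP//B3LYP-D3(BJ)/def2-SVP in the gas phase. The blind forecast of 18.0 kcal/mol for the barrier in free energy (low modes after Grimme, 1 M) above the separated molecules at B3LYP-D3(BJ)/def2-TZVP//B3LYP-D3(BJ)/def2-SVP in the gas phase lies 1.1 kcal/mol under the calculated value and counts as a hit. Past the saddle point lies a -60.4 kcal/mol reaction energy in free energy (low modes after Grimme, 1 M) between the separate, relaxed molecules of the two sides at B3LYP-D3(BJ)/def2-TZVP//B3LYP-D3(BJ)/def2-SVP in the gas phase.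

What does the saddle point look like? It carries a single imaginary frequency of 389i cm-1, and the path has a single stage. And the motion in that mode? Of the stretching of the two forming bonds in the imaginary mode, C1-C9 makes up 78%. Take the bond at C8 next: the optimised structure has C5-C8 measuring 2.48 Å at the transition state. The forecast of 2.60 Å for C5-C8 is 0.12 Å longer than the calculated value and counts as a hit. Now the bond at C1, where you find C1-C9 measuring 2.42 Å. The forecast of 2.25 Å for C1-C9 is 0.17 Å shorter than the calculated value. The two forming bonds are thus closer in length than the forecaster expected. For scale, the path ends with C5-C8 measuring 1.52 Å at the product end of the path and C1-C9 measuring 1.52 Å.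

Has charge moved between the partners? The bond orders are of Wiberg's kind, in the IAO basis and the charges are IAO charges, at B3LYP-D3(BJ)/def2-SVP. On that footing, partner A has given up 0.09 e of charge at the transition state, and partner B has taken up 0.09 e of charge at the transition state. How far have the new bonds come? Here the saddle point has a bond order of 0.21 for C5-C8 at the transition state and a bond order of 0.23 for C1-C9. Beside them stand a bond order of 1.72 for C8-C9 and a bond order of 1.44 for C1-N3. The two forming bonds have made 22% of their change in bond order on average. At the transition state, C1-C9 and C5-C8 are about equally far along. The blind forecast that the transition state would be early holds: the saddle point is early. For steps of this kind the more reliable ωB97M-V/def2-TZVP puts the reaction energy about 12 kcal/mol lower than B3LYP-D3(BJ)/def2-TZVP does, which would make it about -72 kcal/mol in free energy for this step.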